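Two bonds are at stake in `c1cc(ccc1CNc1c(c(n(C(C)(C)C)[n:8]c1)=O)Cl)C(C)(C)C.c1cc([CH2:4][Br:3])ccc1F>>Clc1c(n(C(C)(C)C)[n+:8](cc1NCc1ccc(C(C)(C)C)cc1)[CH2:4]c1ccc(F)cc1)=O.[Br-:3]`: N8-C4 forms and C4-Br3 breaks. The drawing shows a halide displacement at carbon by a pyridine-type ring nitrogen. A sceptic asks what surrounds these atoms before asking for any number. N8 belongs to a six-membered ring, flanked by a ring carbon bearing one hydrogen and by the ring nitrogen that carries the tert-butyl group. Further round the ring lie the carbonyl carbon, the carbon bearing chlorine and the carbon bearing the amine nitrogen. C4 is a methylene carbon joined to bromine and to the fluorophenyl ring. In the product N8 bears a formal positive charge, and bromine appears as bromide, an anion.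

What has to be known next is the geometry of the two changing bonds. The two sides offer yardsticks: C4-Br3 at 1.96 Å at the path's start and N8-C4 at 1.49 Å at the path's end. Which lengths does the saddle point show? The optimised structure shows lengths of 1.85 Å for N8-C4 and 2.75 Å for C4-Br3 at the saddle point. And how are the three reacting atoms arranged there? The calculation finds an angle N8-C4-Br3 of 160° at the saddle point.

Lengths alone leave open how much bonding each contact carries. Here, GFN2-xTB supplied both the charges and the Wiberg bond orders. The transition state has a bond order of 0.49 for N8-C4 in the transition state and a bond order of 0.30 for C4-Br3. Which partner supplies the charge? In the computed structure, the substrate has given up charge at the saddle point, and the fluorobenzyl bromide has taken up charge at the saddle point.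

One question remains: how high is the step? For the answer, the zero is the complex of the two partners, in gas-phase electronic energy, save where noted. A neural network potential named OrbMol v2 provided energies and structures. The step comes out with a barrier of 50.2 kcal/mol. The barrier rests on a single initial conformer. The potential was built to copy ωB97M-V with def2-TZVPD.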